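Which bonds have to be made and broken, between which labelled atoms, in `C[CH:4]=[N+:1]=[N-:6].CCOC(=O)C[C:7]#[CH:3]>>CCOC(=O)C[C:7]1=[CH:3][N:6]=[N:1][C@@H:4]1C`?

The step drawn here, read from left to right, is a 1,3-dipolar cycloaddition of a diazo compound to an alkyne.

C4-C7 and N6-C3 are the two new bonds, and no pair of atoms loses its bond altogether. C4-N1 drops to a single bond, and the triple bond C7-C3 drops to a double bond. The left side holds two molecules. Diazoethane, `C[CH:4]=[N+:1]=[N-:6]`, has a chain of C4, N1 and N6, with the formal positive charge on N1 and the formal negative charge on N6. The second molecule, `[CH:3]#[C:7]CC(=O)OCC`, is an ethyl ester with its alkyne at the end of the chain: C3 is the terminal carbon, bearing a hydrogen, and C7 is the internal one. The right side holds one molecule, `CCOC(=O)C[C:7]1=[CH:3][N:6]=[N:1][C@@H:4]1C`, which has no formal charges and whose ring has five atoms: C7, C3, N6, N1 and C4. A methyl group and a hydrogen sit on C4, which is a stereocentre in the product, drawn in one configuration. A methylene group on C7 links the ring to the ethyl ester.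

Geometries, harmonic frequencies and energies are all computed at B3LYP-D3(BJ)/def2-SVP in the gas phase; in this class two molecules become one; each reaction energy is the difference between the separate, relaxed molecules of the two sides: what the product side has, less what the reactant side has; free energies are for ideal gases at 298.15 K, each species at 1 atm. For this step the calculation gives a reaction energy of -59.1 kcal/mol in electronic energy and of -39.9 kcal/mol in free energy: its correction is +19.2 kcal/mol. Two molecules end as one, so free motion has turned into vibration: the entropy term alone comes to +15.4 kcal/mol; zero-point energy and thermal enthalpy make up the other +3.8 kcal/mol of the correction. Class aside, over 22,021 computed steps in which two molecules become one, none larger than 28 non-hydrogen atoms, the median correction is +18.1 kcal/mol, four in five from +16.1 kcal/mol to +19.7 kcal/mol; for a similar step of a class not counted here: add 18.1 kcal/mol to its electronic reaction energy; margin 2.0 kcal/mol. That count is mostly of cycloadditions, though, and a whole class of any kind can lie outside its margin, often at about 15 kcal/mol. For the 479 steps counted in this class alone the correction has a median of +17.6 kcal/mol and spans +15.8 kcal/mol to +19.3 kcal/mol in four cases of five; this step's own correction lies inside that range. To estimate the reaction energy in free energy of a further step of this class, add 17.6 kcal/mol to its electronic reaction energy and allow 1.8 kcal/mol, as far as that range reaches from the median; a margin here is on the correction alone, not on the reaction energy's own accuracy. This step by the coarser rule: -41.0 kcal/mol, against -39.9 kcal/mol from the calculation, a gap of 1.1 kcal/mol, inside that rule's margin of 2.0 kcal/mol. Worked with the class's median, -59.1 kcal/mol plus 17.6 kcal/mol comes to -41.5 kcal/mol, 1.6 kcal/mol from the computed -39.9 kcal/mol, inside the class's margin of 1.8 kcal/mol; the nearer estimate is the coarser one.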